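Let us read the groups off the board, in `C[C:8]1=[C:5](c2ncco2)[C@@H:4]2CC[C@H:3]1[C:7]2=[O:2]>>C[C:8]1=[CH:3]CC[CH:4]=[C:5]1c1ncco1.[C-:7]#[O+:2]`. C8 carries a methyl group. C5 carries a five-membered ring holding one nitrogen and one oxygen, attached through the carbon between those two atoms. C7 is a carbonyl carbon, double-bonded to O2 and bridging C3 and C4. On the other side, two methylene groups link C3 and C4, completing a six-membered ring with C8 and C5.

As drawn, from left to right, this step is a cheletropic loss of carbon monoxide from a cyclic ketone to a diene.

We can also write out the bookkeeping from the drawing. C4-C7 and C3-C7 break, and C7 leaves with O2 as carbon monoxide. C4-C5 rises to a double bond, C8-C3 rises to a double bond, C7-O2 rises to a triple bond, and C5-C8 drops to a single bond.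

The saddle point and the minima on both sides are optimised at B3LYP-D3(BJ)/def2-SVP, and every other level we call on is a single point on those structures. How high is the barrier for this step? What is the reaction energy? And how far do these numbers differ from level to level?

To keep the board straight, barriers are counted from the reactant at its lowest located minimum; unless something else is named they are given in electronic energy, in the gas phase, at B3LYP-D3(BJ)/def2-SVP. We begin with the level of the structures themselves. The computed saddle point stands at a barrier of 36.4 kcal/mol in electronic energy above the reactant at its lowest located minimum at B3LYP-D3(BJ)/def2-SVP in the gas phase. Between the two sides we write a 14.7 kcal/mol reaction energy in electronic energy between the separate, relaxed molecules of the two sides at B3LYP-D3(BJ)/def2-SVP in the gas phase.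

Now we turn to the next name on our board. Here the calculation has a barrier of 37.3 kcal/mol in electronic energy above the reactant at its lowest located minimum at B3LYP/def2-SVP//B3LYP-D3(BJ)/def2-SVP in the gas phase. The two sides now stand at a 10.8 kcal/mol reaction energy in electronic energy between the separate, relaxed molecules of the two sides at B3LYP/def2-SVP//B3LYP-D3(BJ)/def2-SVP in the gas phase. At B3LYP-D3(BJ)/def2-SVP, in electronic energy, the D3(BJ) dispersion term moves the barrier, counted from the reactant at its lowest located minimum, by 0.9 kcal/mol, which counts as about the same.

Next the basis set changes while the rest of the name stays. We write down a barrier of 35.1 kcal/mol in electronic energy above the reactant at its lowest located minimum at B3LYP-D3(BJ)/6-31G(d)//B3LYP-D3(BJ)/def2-SVP in the gas phase. Beside it goes a 14.7 kcal/mol reaction energy in electronic energy between the separate, relaxed molecules of the two sides at B3LYP-D3(BJ)/6-31G(d)//B3LYP-D3(BJ)/def2-SVP in the gas phase. Going from B3LYP-D3(BJ)/def2-SVP to B3LYP-D3(BJ)/6-31G(d)//B3LYP-D3(BJ)/def2-SVP, in electronic energy in the gas phase, lowers the barrier, counted from the reactant at its lowest located minimum, by 1.3 kcal/mol.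

We return to the basis set of the structures and change the functional. One choice gives a barrier of 43.5 kcal/mol in electronic energy above the reactant at its lowest located minimum at PBE0-D3(BJ)/def2-SVP//B3LYP-D3(BJ)/def2-SVP in the gas phase. With it comes a 25.6 kcal/mol reaction energy in electronic energy between the separate, relaxed molecules of the two sides at PBE0-D3(BJ)/def2-SVP//B3LYP-D3(BJ)/def2-SVP in the gas phase. Going from B3LYP-D3(BJ)/def2-SVP to PBE0-D3(BJ)/def2-SVP//B3LYP-D3(BJ)/def2-SVP, in electronic energy in the gas phase, raises the barrier, counted from the reactant at its lowest located minimum, by 7.1 kcal/mol.

A second functional on that basis set gives a barrier of 44.5 kcal/mol in electronic energy above the reactant at its lowest located minimum at ωB97X-D/def2-SVP//B3LYP-D3(BJ)/def2-SVP in the gas phase. Its entry for the two sides is an 18.6 kcal/mol reaction energy in electronic energy between the separate, relaxed molecules of the two sides at ωB97X-D/def2-SVP//B3LYP-D3(BJ)/def2-SVP in the gas phase. Going from B3LYP-D3(BJ)/def2-SVP to ωB97X-D/def2-SVP//B3LYP-D3(BJ)/def2-SVP, in electronic energy in the gas phase, raises the barrier, counted from the reactant at its lowest located minimum, by 8.1 kcal/mol.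

The remaining name on our board changes functional and basis set at once. For the saddle point we write a barrier of 39.6 kcal/mol in electronic energy above the reactant at its lowest located minimum at ωB97M-V/def2-TZVP//B3LYP-D3(BJ)/def2-SVP in the gas phase. For the two sides we write a 10.8 kcal/mol reaction energy in electronic energy between the separate, relaxed molecules of the two sides at ωB97M-V/def2-TZVP//B3LYP-D3(BJ)/def2-SVP in the gas phase. Going from B3LYP-D3(BJ)/def2-SVP to ωB97M-V/def2-TZVP//B3LYP-D3(BJ)/def2-SVP, in electronic energy in the gas phase, raises the barrier, counted from the reactant at its lowest located minimum, by 3.2 kcal/mol.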